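The forecaster saw the structures and the bonds that change, and it saw no number of the calculation. The step as drawn is this:

`CCO/[CH:2]=[CH:7]/[CH2:9][B:4]1OCCO1>>CCO[C@H:2]([CH:7]=[CH2:9])[B:4]1OCCO1`

What happens in it? The boron atom B4 carries two ring oxygens and is bonded to C9. C2 carries the ethoxy group and is double-bonded to C7. B4-C2 forms and B4-C9 breaks. C9-C7 rises to a double bond and C7-C2 drops to a single bond. As drawn, from left to right, this step is a 1,3-borotropic shift of an allylboron compound.

How high should the climb be? The forecaster reasoned that the two oxygens on boron feed its empty p orbital. It thought that this would damp the Lewis acidity behind the migration. The forecaster also reasoned that the ethoxy group makes C7 the electron-rich end of the double bond. Boron arriving at C2 should find that unfavourable. The barrier for this ester should therefore stand above that of a simple dialkylborane.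

What should the saddle point look like? The forecaster pictured boron bridging C2 and C9 nearly symmetrically. It expected a central transition state. The forecaster thought that the ethoxy oxygen would pull boron toward C2. The forming B4-C2 distance should then be slightly shorter than the breaking B4-C9 distance.

What are the two distances in the calculation? For reference, the two ends of the path hold B4-C9 measuring 1.57 Å at the reactant end of the path and B4-C2 measuring 1.59 Å at the product end of the path. The saddle point has a single imaginary frequency of 511i cm-1, and the path runs in one stage. The optimised transition state has B4-C2 measuring 1.82 Å at the transition state. The forecast of 2.12 Å for B4-C2 proved 0.30 Å too long. For the bond that breaks, the structure has B4-C9 measuring 1.90 Å. The forecast of 2.18 Å for B4-C9 proved 0.28 Å too long.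

How high is the climb in the calculation? Unless something else is named, barriers are counted from the minimum at the reactant end of the path and given in electronic energy, in the gas phase, at M06-2X/def2-TZVP//B3LYP-D3(BJ)/def2-SVP. The step has an 8.1 kcal/mol reaction energy between the minima at the two ends of the path, in electronic energy at M06-2X/def2-TZVP//B3LYP-D3(BJ)/def2-SVP in the gas phase. Its saddle point demands a 41.5 kcal/mol barrier above the minimum at the reactant end of the path, in electronic energy at M06-2X/def2-TZVP//B3LYP-D3(BJ)/def2-SVP in the gas phase. The blind forecast of 33.0 kcal/mol for the barrier in electronic energy above the minimum at the reactant end of the path at M06-2X/def2-TZVP//B3LYP-D3(BJ)/def2-SVP in the gas phase proved 8.5 kcal/mol too low.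

How far have the bonds come at the saddle point, and how central is it? Bond orders are Wiberg bond orders in the IAO basis and charges are IAO charges, at B3LYP-D3(BJ)/def2-SVP. The two bonds to boron show a B4-C2 bond order of 0.52 at the transition state and a B4-C9 bond order of 0.48. Along the carbon chain stand a C9-C7 bond order of 1.28 and a C7-C2 bond order of 1.22. B4-C2 has made 55% of its change in bond order, and B4-C9 has made 51% of its change in bond order. On average the two forming and breaking bonds stand at 53% of their change in bond order. The blind forecast that the transition state would be central holds: the saddle point is central.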